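On seeing `C[C:1](C)=[N:6][CH:4](C)C.[NH:9]=[CH2:3]>>C[C:1](C)([N:6]=[C:4](C)C)[CH2:3][NH2:9]`, the forecaster thought of an ene-type reaction. Partner A is `[CH2:3]=[NH:9]`, which bears C3 and N9, and partner B is `C[C:1](C)=[N:6][CH:4](C)C`, which bears C1, C4, N6 and H4.

Reading the drawing: in partner B, C1 carries two methyl groups and a double bond to N6, N6 is joined to C4, and C4 carries two methyl groups and H4. In partner A, C3 is a methylene end doubly bonded to N9. C1-C3 forms, N9-H4 forms and C4-H4 breaks. C3-N9 drops to a single bond, C1-N6 drops to a single bond, and C4-N6 rises to a double bond. The six atoms C1, N6, C4, H4, N9 and C3 make the ring of the transition state.

The forecaster reasoned that the C1-N6 double bond would act as the ene double bond, with H4 as the allylic hydrogen and partner A as the enophile. The forecaster argued that partner A would bring no activating electron-withdrawing group, so the frontier match should be poor. It reasoned that C1 would end as a quaternary carbon, which should push the barrier up. It thought that the two methyl groups on C4 should help slightly by weakening the C4-H4 bond. The forecaster judged that N9 would be a reasonably good acceptor for H4. The forecaster concluded that the barrier above the complex of the two partners would be that of an ordinary unactivated ene reaction.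

For the geometry, the forecaster reasoned that a moderately exothermic step would keep the transition state from lying toward the product. It assumed that the hydrogen transfer would stand near the middle of its course. It guessed a stretched C4-H4 and a forming N9-H4 that would be the longer of the two. The forecaster concluded that the saddle point would be central, balanced between the two ends.

Now the calculation. The computed saddle point has a single imaginary frequency of 1470i cm-1, and the path has a single stage. The question to start with is where H4 stands on its way across the ring. The hydrogen starts with C4-H4 at 1.11 Å at the reactant end of the path, and the saddle point has C4-H4 at 1.40 Å at the transition state. The forecast of 1.30 Å for C4-H4 came out 0.10 Å too short, which counts as a hit.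

Now the receiving side. The path ends with N9-H4 at 1.02 Å at the product end of the path, and the saddle point has N9-H4 at 1.28 Å at the transition state. The forecast of 1.40 Å for N9-H4 came out 0.12 Å too long. The guess that N9-H4 would be longer than C4-H4 at the saddle point did not hold.

The new carbon-carbon bond shows C1-C3 at 2.30 Å and then C1-C3 at 1.56 Å at the product end of the path.

Lengths alone give an incomplete account of the bonding, so on to bond orders. For these notes, the charges are IAO charges and the bond orders are of Wiberg's kind, in the IAO basis, at B3LYP-D3(BJ)/def2-SVP. The saddle point has C1-C3 with a bond order of 0.29 at the transition state, N9-H4 with a bond order of 0.48 and C4-H4 with a bond order of 0.40. The three bonds that change order have C3-N9 with a bond order of 1.55, C4-N6 with a bond order of 1.29 and C1-N6 with a bond order of 1.54.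

How far has each forming or breaking bond come? C1-C3 has made 31% of its change in bond order, N9-H4 has made 52% of its change in bond order, and C4-H4 has made 57% of its change in bond order. On average the three forming and breaking bonds stand at 47% of their change in bond order. The saddle point has a synchronicity of 0.83 at the transition state.

Where on the path does the saddle point stand? The blind forecast that the transition state would be central holds: the saddle point is central.

Next comes the motion that carries the system across the saddle point. C4-H4 makes up 53% of the stretching of the three forming and breaking bonds in the imaginary mode, N9-H4 makes up 46% of the stretching of the three forming and breaking bonds in the imaginary mode, and C1-C3 makes up 1% of the stretching of the three forming and breaking bonds in the imaginary mode.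

On the frontier orbitals, the gap from the HOMO of partner A to the LUMO of partner B at B3LYP-D3(BJ)/def2-SVP, 7.5 eV, is larger than the gap from the HOMO of partner B to the LUMO of partner A at B3LYP-D3(BJ)/def2-SVP, 5.9 eV.

That leaves the energy, and a convention to keep in mind: energies are given in electronic energy at ωB97M-V/def2-TZVP//B3LYP-D3(BJ)/def2-SVP in the gas phase, unless something else is named, and a barrier is counted from the complex of the two partners. The step overall has a reaction energy of -14.4 kcal/mol in electronic energy between the minima at the two ends of the path at ωB97M-V/def2-TZVP//B3LYP-D3(BJ)/def2-SVP in the gas phase.

Then the cost of reaching the saddle point, split by partner. The electronic distortion energy of partner B at B3LYP-D3(BJ)/def2-SVP in the gas phase, 37.0 kcal/mol, is larger than that of partner A, 4.3 kcal/mol. The 4.3 kcal/mol of electronic energy to distort partner A, the 37.0 kcal/mol of electronic energy to distort partner B and the electronic interaction energy of -15.4 kcal/mol between them add up to the barrier of 25.9 kcal/mol in electronic energy above the separated molecules at B3LYP-D3(BJ)/def2-SVP in the gas phase.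

The number to keep is a 41.1 kcal/mol barrier in electronic energy above the complex of the two partners at ωB97M-V/def2-TZVP//B3LYP-D3(BJ)/def2-SVP in the gas phase. The blind forecast of 32.0 kcal/mol for the barrier in electronic energy above the complex of the two partners at ωB97M-V/def2-TZVP//B3LYP-D3(BJ)/def2-SVP in the gas phase came out 9.1 kcal/mol too low.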